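Here is the structure from your question, which asks what it costs to turn its far amide: `C(N1C[c:7]2c([nH]n[c:2]2[NH:3][C:6]([c:1]2[cH:8]ccs2)=[O:5])C1(C)C)(C1CCN(C)CC1)=O`. Start at the methyl group on the nitrogen of the six-membered ring. Cross that ring to the carbon opposite, which carries a carbonyl, and this carbonyl forms an amide with the nitrogen of a five-membered ring. That ring holds a methylene, a carbon bearing two methyl groups, and the two carbons it shares with a pyrazole, with C7 on the methylene side. From C7, step to C2, which carries N3. N3 holds H3 and is bonded to C6, and C6 carries O5 and C1 of a thiophene ring, where C1 is bonded to sulfur and to C8. The moving part is the bond C6-N3. The step is a turn about the carbon-nitrogen bond of an N-aryl amide. Every figure below comes from a single calculation. The origin of the structures and energies is a neural network potential named OrbMol v2. A forecast came first, made from the drawing alone.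

The forecaster took the start, with C2 on the O5 side and H3 opposite it, for the ordinary secondary amide form, and judged it well stabilised. The pyrazole could lie almost in the amide plane with its ring nitrogen near H3, while the methylene hydrogens on the C7 side faced O5 in a weak attractive contact and the thiophene sulfur sat comfortably near the amide. At the end, the forecaster reasoned, H3 faced O5 and the pyrazole pressed against the thienyl ring; the two rings could not both stay flat, which placed the end uphill, a little further than for a simple anilide. The barrier was traced to breaking the resonance between nitrogen and carbonyl. The forecaster put it below that of a simple alkyl amide, as the nitrogen lone pair was shared with the electron-poor pyrazole and the carbonyl was conjugated with thiophene, and judged the contacts lost at the transition state to work against this only slightly. The axis was pictured stretching on the way to the saddle point, with the nitrogen pyramidalised.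

The potential mimics ωB97M-V/def2-TZVPD. Now to the energies. The scale is gas-phase electronic energy, from the first minimum. Going forward, the amide meets a 14.4 kcal/mol barrier. One starting conformer stands behind the barrier. The end lies 3.0 kcal/mol above the start, which leaves a barrier of 11.4 kcal/mol for the way back. Just one of the two paths over the top was computed.

Now follow the atoms. The side of O5 is held by C2 before the turn and by H3 after the turn. Before the turn the torsion O5-C6-N3-H3 is about 175°, at the saddle point 70°, after the turn about 10°. The torsion angle O5-C6-N3-C2 is about 0° before the turn, -58° at the saddle and about -155° after the turn. At the transition state both groups on N3 lean toward O5, one on each face of the carbonyl plane. At the transition state C6-N3 is 1.45 Å; it is 1.36 Å before the turn and 1.37 Å after the turn. The angle sum at N3 goes from 360° before the turn to about 335° at the saddle and to 358° after the turn. A turn about C2-N3 comes with the motion, and the twist about C2-N3 (zero when flat) goes from about 0° before the turn to about 35° at the saddle and to about 30° after the turn. C6-C1 turns as well on the way, and at the saddle point the twist about C6-C1 (zero when flat) comes to about 0°; it is about 10° before the turn and about 35° after the turn.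

Set the forecast beside these figures. On the barrier the forecaster gave 16.0 kcal/mol, which is 1.6 kcal/mol too high. For end minus start the guess was 4.0 kcal/mol, 1.0 kcal/mol too high. For the axis at the transition state the forecast stood at 1.44 Å, 0.01 Å too short.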